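`C[CH:7]=O.N[C:1](O)=[O:9]`

I start with the ring. At the saddle point the reacting atoms C7, H7, C1 and O9 form a ring of four atoms. Every bond that changes lies in it.

Now the molecules. One is `C[CH:7]=O`. Its C7 carries a methyl group, a doubly bonded oxygen and H7. The other is `N[C:1](O)=[O:9]`. Its C1 carries an amino group, a hydroxyl group and the doubly bonded O9. The product is `C[C:7](=O)[O:9][C@H:1](N)O`.

I go round the ring and commit to each bond. C7-H7 breaks. H7-C1 forms, so H7 ends on the carbon that bears the amino and hydroxyl groups. C7-O9 forms, and this makes the acetyl group an ester of O9. C1-O9 drops to a single bond. That leaves C1 with four single bonds, to nitrogen, to the hydroxyl oxygen, to O9 and to the former H7. It is a stereocentre in the drawn product. Good. The step is settled from the structures.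

The geometries come from B3LYP-D3(BJ)/def2-SVP in the gas phase: the saddle point and the minima on both sides of it. The other levels are single points on those same geometries.

What is open? How high is the barrier? What does each change of level do to it? What does the dispersion term do?

Before any energy I fix the convention: barriers are counted from the separated molecules; unless something else is named they are given in electronic energy, in the gas phase, at B3LYP-D3(BJ)/def2-SVP.

Shifts come ahead of barriers. I begin with the dispersion term: at B3LYP-D3(BJ)/def2-SVP, in electronic energy, the D3(BJ) dispersion term lowers the barrier, counted from the separated molecules, by 3.8 kcal/mol. Next I take the level with another functional and another basis set: in electronic energy in the gas phase, the change from B3LYP-D3(BJ)/def2-SVP to M06-2X/def2-TZVP//B3LYP-D3(BJ)/def2-SVP raises the barrier, counted from the separated molecules, by 2.8 kcal/mol. Then the remaining level: in electronic energy in the gas phase, the change from B3LYP-D3(BJ)/def2-SVP to ωB97M-V/def2-TZVP//B3LYP-D3(BJ)/def2-SVP raises the barrier, counted from the separated molecules, by 2.8 kcal/mol.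

Now the barriers themselves, in the same order of levels. As the calculation has it, on the geometries optimised at B3LYP-D3(BJ)/def2-SVP, the saddle point's and those of the minima on both sides, the barrier in electronic energy above the separated molecules in the gas phase comes to 52.6 kcal/mol at B3LYP-D3(BJ)/def2-SVP, 56.4 kcal/mol at B3LYP/def2-SVP, 55.4 kcal/mol at M06-2X/def2-TZVP and 55.3 kcal/mol at ωB97M-V/def2-TZVP.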